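`CN(C)C(=O)C[C@:1]1([N:8](C)C)[N:5]=[N:4]1`

Two bonds have to break here, C1-N5 and C1-N4, and none is drawn as forming: `CN(C)C(=O)C[C@:1]1([N:8](C)C)[N:5]=[N:4]1>>CN(C)C(=O)C[C:1][N:8](C)C.[N:5]#[N:4]`. Both bonds share C1, which also carries N8 with its two methyl groups and a methylene joined to the dimethylamide group. N5-N4 is drawn double in the reactant and triple in the dinitrogen that leaves.

The step drawn here, read from left to right, is a loss of dinitrogen from a diazirine to a carbene.

The structures as drawn leave several questions open. How high is the saddle point between these structures? Does that height stay put when the kind of energy changes? From which minimum is it counted? And where does the step end in energy?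

The height comes first. Barriers are counted from the reactant at its lowest located minimum; unless something else is named they are given in electronic energy, in the gas phase, at ωB97M-V/def2-TZVP//B3LYP-D3(BJ)/def2-SVP. The calculation arrives at a barrier in electronic energy above the reactant at its lowest located minimum at ωB97M-V/def2-TZVP//B3LYP-D3(BJ)/def2-SVP in the gas phase that comes to 18.9 kcal/mol.

Does the height stay put when the bare electronic energy gives way to other kinds? Zero-point energy is the next kind, and with it the step shows a barrier in electronic energy with zero-point energy above the reactant at its lowest located minimum at ωB97M-V/def2-TZVP//B3LYP-D3(BJ)/def2-SVP in the gas phase that comes to 17.2 kcal/mol.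

The enthalpy of activation is the difference in enthalpy between the transition state and the reactant, with the vibrational and thermal terms counted at each. In those terms the step has a barrier in enthalpy above the reactant at its lowest located minimum at ωB97M-V/def2-TZVP//B3LYP-D3(BJ)/def2-SVP in the gas phase that comes to 17.5 kcal/mol.

Free energy comes next, with a barrier in free energy (harmonic, 1 atm) above the reactant at its lowest located minimum at ωB97M-V/def2-TZVP//B3LYP-D3(BJ)/def2-SVP in the gas phase that comes to 16.5 kcal/mol for this saddle point. Seen as a shift from the bare energy, going from electronic energy to free energy (harmonic, 1 atm) at B3LYP-D3(BJ)/def2-SVP in the gas phase lowers the barrier, counted from the reactant at its lowest located minimum, by 2.4 kcal/mol.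

Two choices remain inside free energy. One is the treatment of low modes, where the step has a barrier in free energy (low modes after Grimme, 1 atm) above the reactant at its lowest located minimum at ωB97M-V/def2-TZVP//B3LYP-D3(BJ)/def2-SVP in the gas phase that comes to 16.6 kcal/mol. The other is the standard state, where the step has a barrier in free energy (harmonic, 1 M) above the reactant at its lowest located minimum at ωB97M-V/def2-TZVP//B3LYP-D3(BJ)/def2-SVP in the gas phase that comes to 16.5 kcal/mol. With both choices made, the calculation reports a barrier in free energy (low modes after Grimme, 1 M) above the reactant at its lowest located minimum at ωB97M-V/def2-TZVP//B3LYP-D3(BJ)/def2-SVP in the gas phase that comes to 16.6 kcal/mol.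

The starting point is the remaining question. Followed down from the saddle point toward the reactant, the path ends in a minimum of its own. From that end, the step has a barrier in electronic energy above the minimum at the reactant end of the path at ωB97M-V/def2-TZVP//B3LYP-D3(BJ)/def2-SVP in the gas phase that comes to 19.2 kcal/mol.

Where does the step lead? C1 ends as the carbene centre, bonded to N8 and to the methylene, and dinitrogen has gone.

The step has a reaction energy of -19.4 kcal/mol in electronic energy between the minima at the two ends of the path at B3LYP-D3(BJ)/def2-SVP in the gas phase.

The step shows a reaction energy of -24.0 kcal/mol in electronic energy between the minima at the two ends of the path at ωB97M-V/def2-TZVP//B3LYP-D3(BJ)/def2-SVP in the gas phase.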